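The two reactants, `C[Si](C)(C)[C:7]1=[CH:3][CH2:8][CH:1]=[CH:11][CH2:4]1` and `F[C:7]1=[CH:3][CH2:8][CH:1]=[CH:11][CH2:4]1`, are six-membered rings with two ring double bonds and two methylene carbons, and they differ in one group: trimethylsilyl in the first, fluoro in the second. The group stands on C7 in both. C7 bears no reacting hydrogen and keeps its three neighbours. The reaction, written here for the trimethylsilyl member, is `C[Si](C)(C)[C:7]1=[CH:3][CH2:8][CH:1]=[CH:11][CH2:4]1>>C[Si](C)(C)[c:7]1[cH:3][cH:8][cH:1][cH:11][cH:4]1.[H][H]`: H8-C8 and C4-H4 break, H8-H4 forms, and the ring ends as `C[Si](C)(C)[c:7]1[cH:3][cH:8][cH:1][cH:11][cH:4]1`. C4 is bonded directly to C7, and the group therefore sits next to a carbon that loses a hydrogen. C8 lies two bonds from C7, with C3 between them.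

How high is the barrier with each group? At the transition state, how long are the two breaking bonds, and which has come further? Does the carbon next to the group stand apart from the one two bonds away? Where does each reaction end?

On the energies, the level is ωB97M-V/def2-TZVP//B3LYP-D3(BJ)/def2-SVP in the gas phase and the energies are given in electronic energy, unless something else is named; a barrier is counted from the reactant at its lowest located minimum. For the barrier itself, from the fluoro member to the trimethylsilyl member the barrier in electronic energy above the reactant at its lowest located minimum at ωB97M-V/def2-TZVP//B3LYP-D3(BJ)/def2-SVP in the gas phase goes down by 5.7 kcal/mol, from 53.7 kcal/mol to 48.0 kcal/mol.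

Now the saddle point of each member, bond by bond. On how far the bonds have changed, bond orders are Wiberg bond orders in the IAO basis, at B3LYP-D3(BJ)/def2-SVP. The group stands next to C4. The bond to ask about at the outset is C4-H4, set beside H8-C8. In the optimised structure, H8-C8 at the transition state of the fluoro member, 1.50 Å, and C4-H4, 1.50 Å, are about the same. As for their progress, C4-H4 and H8-C8 are about equally far along at the transition state of the fluoro member. The trimethylsilyl member comes next with the same two bonds, and H8-C8 at the transition state of the trimethylsilyl member, 1.50 Å, and C4-H4, 1.50 Å, are about the same. For this member too the progress of the two bonds can be stated: H8-C8 and C4-H4 are about equally far along at the transition state of the trimethylsilyl member.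

What of H8-H4, the one bond that forms, and of the two members side by side? The two members are about the same in the H8-H4 distance, the H8-C8 distance, the C4-H4 distance, the share of its change in bond order that H8-H4 has made, the share of its change in bond order that H8-C8 has made and the share of its change in bond order that C4-H4 has made, all at the transition state. On the position along the path, the transition state is central in both members.

The step ends in the separate molecules: `C[Si](C)(C)c1ccccc1` or `Fc1ccccc1`, each beside `[H][H]`. For these two sides, the reaction energy in electronic energy between the separate, relaxed molecules of the two sides at ωB97M-V/def2-TZVP//B3LYP-D3(BJ)/def2-SVP in the gas phase for the fluoro member, 2.4 kcal/mol, is higher than that for the trimethylsilyl member, 1.1 kcal/mol.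

The geometry optimisations carry barriers of their own. The barrier in electronic energy above the reactant at its lowest located minimum at B3LYP-D3(BJ)/def2-SVP in the gas phase for the fluoro member, 50.2 kcal/mol, is higher than that for the trimethylsilyl member, 44.7 kcal/mol.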